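Let us begin with what stands on the board: `C[Si](C)(C)O/[CH:5]=[CH:6]/[CH2:9][N:1]=[N+:3]=[N-:2]>>C[Si](C)(C)O[C@@H:5]([CH:6]=[CH2:9])[N:2]=[N+:3]=[N-:1]`. On the left, C5 carries the trimethylsilyloxy group and is double-bonded to C6, C6 is joined to the methylene carbon C9, and C9 carries the azide through N1. On the right, C5 carries both the oxygen and the azide, now attached through N2, and C9 is a terminal methylene end. The bond N2-C5 forms and N1-C9 breaks; C9-C6 rises to a double bond and C6-C5 drops to a single bond.

As drawn, from left to right, this step is a [3,3]-sigmatropic shift of an allylic azide (Winstein rearrangement).

How high is the saddle point between these two structures? And when we say "the barrier", which number do we mean? Let us fix a convention for the board: what follows is electronic energy at ωB97M-V/def2-TZVP on geometries from B3LYP-D3(BJ)/def2-SVP in the gas phase wherever nothing else is named, with each barrier counted from the reactant at its lowest located minimum. For the bare saddle point, the calculation gives a barrier in electronic energy above the reactant at its lowest located minimum at ωB97M-V/def2-TZVP//B3LYP-D3(BJ)/def2-SVP in the gas phase that comes to 24.8 kcal/mol.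

Now we walk through the kinds of energy on those same structures. Zero-point energy is the next term we write down, and there we have a barrier in electronic energy with zero-point energy above the reactant at its lowest located minimum at ωB97M-V/def2-TZVP//B3LYP-D3(BJ)/def2-SVP in the gas phase that comes to 23.6 kcal/mol. Enthalpy comes next, with a barrier in enthalpy above the reactant at its lowest located minimum at ωB97M-V/def2-TZVP//B3LYP-D3(BJ)/def2-SVP in the gas phase that comes to 23.2 kcal/mol. Turning to free energy, we start from a barrier in free energy (harmonic, 1 atm) above the reactant at its lowest located minimum at ωB97M-V/def2-TZVP//B3LYP-D3(BJ)/def2-SVP in the gas phase that comes to 25.4 kcal/mol. For a dissolved species, the standard state of a free energy is the fixed reference concentration to which that free energy is referred. Changing the standard state brings us to a barrier in free energy (harmonic, 1 M) above the reactant at its lowest located minimum at ωB97M-V/def2-TZVP//B3LYP-D3(BJ)/def2-SVP in the gas phase that comes to 25.4 kcal/mol. With the other treatment of the low modes, we write a barrier in free energy (low modes after Grimme, 1 atm) above the reactant at its lowest located minimum at ωB97M-V/def2-TZVP//B3LYP-D3(BJ)/def2-SVP in the gas phase that comes to 24.6 kcal/mol. Changing the standard state again, we arrive at a barrier in free energy (low modes after Grimme, 1 M) above the reactant at its lowest located minimum at ωB97M-V/def2-TZVP//B3LYP-D3(BJ)/def2-SVP in the gas phase that comes to 24.6 kcal/mol.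

What happens if we keep the geometries and change the method? Side by side, the barrier in electronic energy above the reactant at its lowest located minimum in the gas phase, always with the saddle point and the minima on both sides as optimised at B3LYP-D3(BJ)/def2-SVP, comes to 21.0 kcal/mol at B3LYP-D3(BJ)/def2-SVP, 19.1 kcal/mol at B3LYP-D3(BJ)/def2-TZVP, 25.4 kcal/mol at ωB97X-D/6-311+G(d,p), 27.9 kcal/mol at ωB97X-D/def2-SVP and 24.8 kcal/mol at ωB97M-V/def2-TZVP. Now we take each against the level of the geometries. On the first line, going from B3LYP-D3(BJ)/def2-SVP to B3LYP-D3(BJ)/def2-TZVP//B3LYP-D3(BJ)/def2-SVP, in electronic energy in the gas phase, lowers the barrier, counted from the reactant at its lowest located minimum, by 1.9 kcal/mol. On the second, going from B3LYP-D3(BJ)/def2-SVP to ωB97X-D/6-311+G(d,p)//B3LYP-D3(BJ)/def2-SVP, in electronic energy in the gas phase, raises the barrier, counted from the reactant at its lowest located minimum, by 4.4 kcal/mol. On the third, going from B3LYP-D3(BJ)/def2-SVP to ωB97X-D/def2-SVP//B3LYP-D3(BJ)/def2-SVP, in electronic energy in the gas phase, raises the barrier, counted from the reactant at its lowest located minimum, by 6.9 kcal/mol.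

Finally, what do the continuum models do to the number? For one pair of models, going from the gas phase to a conductor-like polarizable continuum model of toluene at B3LYP-D3(BJ)/def2-SVP, in electronic energy, lowers the barrier, counted from the reactant at its lowest located minimum, by 1.5 kcal/mol, and going from the gas phase to the SMD (solvation model based on density) continuum model of toluene at B3LYP-D3(BJ)/def2-SVP, in electronic energy, lowers the barrier, counted from the reactant at its lowest located minimum, by 1.8 kcal/mol. For the other pair, going from the gas phase to a conductor-like polarizable continuum model of acetonitrile at B3LYP-D3(BJ)/def2-SVP, in electronic energy, lowers the barrier, counted from the reactant at its lowest located minimum, by 2.8 kcal/mol, and going from the gas phase to the SMD (solvation model based on density) continuum model of acetonitrile at B3LYP-D3(BJ)/def2-SVP, in electronic energy, lowers the barrier, counted from the reactant at its lowest located minimum, by 3.4 kcal/mol.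

And where does the step lead?

The step has a reaction energy of 3.7 kcal/mol in electronic energy between the minima at the two ends of the path at B3LYP-D3(BJ)/def2-SVP in the gas phase.

The step ends with a reaction energy of 2.4 kcal/mol in electronic energy between the minima at the two ends of the path at ωB97M-V/def2-TZVP//B3LYP-D3(BJ)/def2-SVP in the gas phase.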